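Question: for the rearrangement `F[C:9]([O:5][CH2:3][CH:6]=[CH2:2])=[CH2:7]>>F[C:9](=[O:5])[CH2:7][CH2:2][CH:6]=[CH2:3]`, what would one forecast from the structures alone for the barrier, for the two reacting distances and for the position of the transition state, and what does the calculation give?

The forecaster pictured a ring of six reacting atoms, C7, C9, O5, C3, C6 and C2, through which the electrons would shift in a chair arrangement. The drawn structures set the frame. In `F[C:9]([O:5][CH2:3][CH:6]=[CH2:2])=[CH2:7]` the oxygen O5 links the allyl carbon C3 to the fluorine-bearing carbon C9. In `F[C:9](=[O:5])[CH2:7][CH2:2][CH:6]=[CH2:3]` that link is gone. O5-C3 breaks and C7-C2 forms. C9-O5 rises to a double bond and so does C3-C6. C7-C9 drops to a single bond and so does C6-C2.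

The forecaster then turned to the only substituent, the fluorine on C9. It reasoned that the lone pairs of fluorine would push electron density toward C7, the carbon that has to make the new bond. It thought that the breaking carbon-oxygen bond would become more polar for the same reason. The net effect on the barrier was expected to be slightly favourable, so the forecaster guessed a barrier a little under that of the unsubstituted parent.

On the geometry, the forecaster reasoned that bond breaking would run slightly ahead of bond making. The breaking bond should therefore be stretched clearly beyond its resting length, and the forming bond was expected to be still long. The forecaster judged that fluorine would favour the carbonyl-forming direction only slightly, so it expected a transition state that would be central.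

Now the calculation, geometry to begin with. The reacting atoms form a ring of six atoms in a chair shape. The saddle point shows 2.47 Å for C7-C2 and 1.88 Å for O5-C3 at the transition state. For scale, the path has O5-C3 measuring 1.44 Å at the reactant end of the path, and it ends with C7-C2 measuring 1.54 Å at the product end of the path. The vibration that carries the molecule over the saddle appears as a single imaginary frequency of 429i cm-1. Within that motion, of the stretching of the two forming and breaking bonds in the imaginary mode, O5-C3 makes up 61%.

How far has each bond changed at this point? A convention is needed here: by bond order is meant the Wiberg bond order in the IAO basis, by charge the IAO charge, at B3LYP-D3(BJ)/def2-SVP. The calculation gives a bond order of 0.46 for O5-C3 at the transition state and a bond order of 0.26 for C7-C2. Expressed as progress, O5-C3 has covered 49% of the way to its product bond order, whereas C7-C2 has covered 26% of the way to its product bond order. As for the pair, on average the two forming and breaking bonds stand at 38% of their change in bond order. The four bonds of the frame can be read in the same way: the calculation gives a bond order of 1.41 for C9-O5 and a bond order of 1.52 for C7-C9 on the side that carries the fluorine. On the allyl side it gives a bond order of 1.33 for C3-C6 and a bond order of 1.61 for C6-C2. The overall measure is a synchronicity of 0.69 at the transition state. On the course of events, along the path O5-C3 changes before C7-C2, and along the path the bonds change in one stage.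

The charges speak to the polarity that the forecaster had in mind. The calculation puts -0.34 e on O5 at the reactant end of the path and -0.40 e on O5 at the transition state. For the bond-making carbon it finds -0.41 e on C7 at the reactant end of the path and -0.37 e on C7 at the transition state.

The energies come next, and for them the level is M06-2X/def2-SVP//B3LYP-D3(BJ)/def2-SVP in the gas phase and the energies are given in electronic energy, unless something else is named; a barrier is counted from the reactant at its lowest located minimum. The climb to the chair saddle point comes out as a 26.4 kcal/mol barrier in electronic energy above the reactant at its lowest located minimum at M06-2X/def2-SVP//B3LYP-D3(BJ)/def2-SVP in the gas phase. Across the whole step the calculation gives a reaction energy of -30.5 kcal/mol in electronic energy between the separate, relaxed molecules of the two sides at M06-2X/def2-SVP//B3LYP-D3(BJ)/def2-SVP in the gas phase.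

The verdicts follow, guess by guess. On the barrier, the blind forecast of 28.0 kcal/mol for the barrier in electronic energy above the reactant at its lowest located minimum at M06-2X/def2-SVP//B3LYP-D3(BJ)/def2-SVP in the gas phase came out 1.6 kcal/mol too high, which counts as a hit. On the breaking bond, the blind forecast of 1.95 Å for O5-C3 at the transition state came out 0.07 Å too long, which counts as a hit. On the forming bond, the forecast of 2.26 Å for C7-C2 came out 0.21 Å too short. On the position along the path, the blind forecast that the transition state would be central does not hold: the transition state is early.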